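What could the forecaster see, and what not? It saw the structures, the bonds that change, the level and the medium; it saw no number from the calculation. The reaction as drawn is `CC(C)=CCc1c(CC(c2cccs2)=O)c([C@]([O-:3])(OCC(F)(F)F)[NH2+:5]CCC)c(cc1OC)O.c1cc[nH:9][c:8](c1)=[O:7]>>C(C(=O)c1cccs1)c1c(c(OC)cc(O)c1[C@@]([OH:3])([NH:5]CCC)OCC(F)(F)F)CC=C(C)C.[OH:7][c:8]1cccc[n:9]1`. In kind, the step is a proton relay via 2-pyridone that turns a zwitterionic tetrahedral adduct into the neutral form.

What do the drawings fix? In the substrate, N5 carries a positive charge and O3 a negative one, and both atoms are bonded to the same carbon. In the pyridone, N9 bears H9 and O7 is doubly bonded to C8. Across the step, O3-H9 forms and H5-O7 forms, while N5-H5 breaks and N9-H9 breaks.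

How high should the climb be? The forecaster reasoned that the charge-separated substrate lay very high in energy in the gas phase. It argued, probably mistakenly since the ortho phenol OH can also hydrogen-bond to O3, that only the pyridone bridge stabilised the two neighbouring charges. Neutralising those charges should release much energy. The forecaster thought the reactants tightly bound and partly polarised, and it expected that to shorten the remaining climb.

What should the saddle point look like? The forecaster reasoned that the contact from the pyridone nitrogen to O3 was very strong, so H9 should move first. H9 should then sit mostly on O3 in the transition state. The pyridone should carry transient anionic character, and that should pull H5 from N5. N5-H5 should be stretched but recognisably intact.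

So much for the structures; now the height. A neural network potential named OrbMol v2 yielded both energies and geometries. The scale is gas-phase electronic energy, from the minimum on the reactant side; at the reactant end the molecules form a single complex. The calculation finds a 4.8 kcal/mol barrier. The blind guess of 3.0 kcal/mol for the barrier lies 1.8 kcal/mol under the calculated value. Beside it stands a -1.9 kcal/mol reaction energy, between the two end minima, with the products together as one complex. At this level, and between those minima, the step releases less energy than the forecaster expected. A single conformer and arrangement of the partners was followed, and a lower one is not ruled out.

Next, the bonds at the transition state. The Wiberg bond orders come from GFN2-xTB.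

What of the forming bond at O3? The optimised structures pair O3-H9 measuring 1.00 Å at the product end of the path with an O3-H9 separation of 1.19 Å at the transition state. The forecast of 1.08 Å for O3-H9 is 0.11 Å shorter than the calculated value. The saddle point carries a bond order of 0.45 for O3-H9.

How does the forming bond at O7 compare? H5-O7 at the transition state, 1.30 Å, is longer than O3-H9, 1.19 Å. Its strength at the transition state appears as a bond order of 0.35 for H5-O7 in the transition state.

What does the pyridone look like? For its breaking bond, the calculation sets N9-H9 measuring 1.05 Å at the reactant end beside N9-H9 at 1.28 Å at the saddle. The saddle point also has a bond order of 0.42 for N9-H9 and a bond order of 1.35 for O7-C8.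

N5-H5 is the remaining bond. It carries a bond order of 0.53 for N5-H5. The two structures compared here have N5-H5 measuring 1.05 Å at the path's reactant end and N5-H5 measuring 1.21 Å at the saddle point. The guess of 1.20 Å for N5-H5 is 0.01 Å shorter than the calculated value. The potential imitates ωB97M-V in def2-TZVPD. A shift fitted to DFT on steps of this kind lowered the energy of the saddle point by three tenths of a kcal/mol. Zero-point energy is not part of the electronic energies, and a hydrogen moves in this step.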